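I begin at the reactant end, with two separate molecules. The step as drawn is `C1COC([C:1]#[N+:8][S-:7])O1.COC(=O)[C:9]#[C:6]C(F)(F)F>>COC(=O)[c:9]1[c:1](C2OCCO2)[n:8][s:7][c:6]1C(F)(F)F`.

I take the left partner. Its chain runs S7, N8, C1. S7 carries the negative formal charge and N8 the positive one. C1-N8 is drawn as a triple bond. C1 also carries a ring with two oxygens.

Now the right partner. C9 and C6 are the two alkyne carbons, joined by a triple bond. C9 carries the ester group. C6 carries the trifluoromethyl group.

On the right of the arrow I read a five-membered ring with one nitrogen and one sulfur. I need two new bonds to get there: C1-C9 forms and S7-C6 forms. So C9, with its ester group, meets C1, and C6, with its trifluoromethyl group, meets S7. C1-N8 and C9-C6 stay in place as links of the new ring. The ester group and the trifluoromethyl group stay on their carbons, and the ring with two oxygens stays on C1. I commit to this reading of the drawing and go on.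

As drawn, from left to right, this step is a 1,3-dipolar cycloaddition of a nitrile sulfide to an alkyne.

Several things are open, and I take them in turn along the path. I fix my terms now. Bond orders are Wiberg bond orders in the IAO basis. Barriers are counted from the complex of the two partners; unless something else is named they are given in electronic energy, in the gas phase, at B3LYP-D3(BJ)/def2-SVP.

How many stages does the path have? The path has a single stage.

Where does the transition state lie? The transition state lies at 28% of the stretch of the path in which the bonds change. Judged by how far the bond changes have come, the transition state is early.

I look at C1-C9 and S7-C6 there. 28% into the stretch of the path in which the bonds change, the electronic energy at B3LYP-D3(BJ)/def2-SVP in the gas phase stands at 6.7 kcal/mol above the complex of the two partners; C1-C9 is 2.43 Å long (bond order 0.17), S7-C6 is 2.61 Å long (0.25).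

How high is the barrier? The climb comes out as a barrier of 6.7 kcal/mol in electronic energy above the complex of the two partners at B3LYP-D3(BJ)/def2-SVP in the gas phase. Beside it stands a barrier of 7.6 kcal/mol in electronic energy above the complex of the two partners at ωB97M-V/def2-TZVP//B3LYP-D3(BJ)/def2-SVP in the gas phase.

Do the two new bonds change together or one after the other? C1-C9 reaches half of its change at 54% of the stretch of the path in which the bonds change. S7-C6 reaches half of its change at 54% of that stretch.

Next I keep my eyes on the two labels C1-C9 and S7-C6. 97% into the stretch of the path in which the bonds change, the electronic energy at B3LYP-D3(BJ)/def2-SVP in the gas phase stands at 57.6 kcal/mol below the complex of the two partners; C1-C9 is 1.48 Å long (bond order 1.17), S7-C6 is 1.82 Å long (1.11). At 97% of that stretch the path is not yet at its end: the energy there lies 23.0 kcal/mol above the minimum at the product end of the path. The whole step has a reaction energy in electronic energy between the minima at the two ends of the path at B3LYP-D3(BJ)/def2-SVP in the gas phase that comes to -80.6 kcal/mol. For steps of this kind the more reliable ωB97M-V/def2-TZVP puts the reaction energy about 8 kcal/mol lower than B3LYP-D3(BJ)/def2-SVP does, which would make it about -89 kcal/mol for this step.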